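A: The forecaster saw the structures, the bonds that change, the level and the medium, and it saw no number of the calculation. The step as drawn is `c1nccc(c1)Cn1ncc2c1n[c:1](cc2C(O)=O)[CH:5]=[CH2:7].F[C:6](F)F>>F[C:6](F)(F)[CH2:7][CH:5][c:1]1cc(C(O)=O)c2cnn(Cc3ccncc3)c2n1`. What happens here is an addition of a carbon radical to the methylene end of a vinyl arene.

B: What changes in the drawing?

A: C7-C6 forms and C7-C5 turns into a single bond. In the product as drawn, C5 bears the unpaired electron and stands on the ring atom C1.

B: What did the forecaster make of that?

A: The forecaster reasoned that a strong sigma bond gained for a pi bond should make the step strongly downhill. The forecaster judged that a highly reactive radical meeting a terminal methylene should give an early transition state.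

B: And the height of the barrier?

A: The forecaster thought the ring nitrogen and the acid group would weaken the polar match with the electrophilic radical. That should raise the barrier a little. The forecaster reasoned that the reactivity of the radical and the delocalised product radical should keep the electronic part of the climb down.

B: Is that the whole of the free energy?

A: The forecaster expected the soft modes between the partners to stiffen at the saddle point. That would add some free energy. The forecaster also thought the partners might be bound at a site other than the vinyl carbon. That would add a bit more.

B: And the forming bond?

A: The forecaster concluded that an early transition state should have a long forming bond.

B: Then to the calculation. What stands behind its energies?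

A: Barriers count from the complex of the two partners, as gas-phase free energy (298 K, 1 atm, low modes after Grimme). Energies and geometries stem from OrbMol v2, which is a neural network potential.

B: How high is the climb?

A: The calculation finds a barrier that comes to 3.6 kcal/mol. The blind forecast of 4.0 kcal/mol for the barrier ended up 0.4 kcal/mol too high. Only one starting arrangement and conformer of the partners was followed.

B: And the step as a whole?

A: It comes with a reaction energy of -41.2 kcal/mol between the path's two minima.

B: What do the bonds of the substrate look like in the three pictures?

A: The vinyl bond appears with C7-C5 at 1.33 Å at the reactant end, C7-C5 at 1.34 Å in the transition state and C7-C5 at 1.49 Å at the end of the path. Its neighbour on the ring side appears with C5-C1 of length 1.47 Å at the reactant end, C5-C1 at 1.47 Å at the saddle point and C5-C1 at 1.40 Å at the product end of the path.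

B: And the new bond to the trifluoromethyl carbon?

A: The optimised structures give C7-C6 of length 1.52 Å at the product end of the path and C7-C6 at 2.54 Å at the saddle point. The forecast of 2.40 Å for C7-C6 was 0.14 Å too short. The potential imitates ωB97M-V in def2-TZVPD.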